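The ring of atoms in which the bonds change can be read from the labels of the reaction as drawn: `[N-:4]=[N+:9]=[O:8].C[C:1]#[C:6]c1ccccc1Cl>>C[c:1]1[n:4][n:9][o:8][c:6]1-c1ccccc1Cl`. As drawn, from left to right, this step is a 1,3-dipolar cycloaddition of nitrous oxide to an alkyne. On the left stand two separate molecules. Nitrous oxide, `[N-:4]=[N+:9]=[O:8]`, is an open chain of three heavy atoms, with N9 in the middle, N4 at one end and O8 at the other; N4 bears a negative formal charge and N9 a positive one. The alkyne, `C[C:1]#[C:6]c1ccccc1Cl`, has its triple bond between C1 and C6. C1 carries a methyl group, and C6 carries a benzene ring with a chlorine atom on the ring carbon next to the point of attachment. On the right stands one molecule, `C[c:1]1[n:4][n:9][o:8][c:6]1-c1ccccc1Cl`, which holds every atom of the two molecules on the left and bears no formal charge. No bond breaks in the drawing. Two bonds form: O8-C6 joins the oxygen end of the chain to the alkyne carbon with the chlorinated benzene ring, and N4-C1 joins the nitrogen end to the alkyne carbon with the methyl group. These two new bonds close a five-membered ring of N4, N9, O8, C6 and C1. O8-N9 drops to a single bond. C6-C1, a triple bond on the left, stands as a double bond of that ring on the right. The class is one in which two molecules become one; energies, geometries and harmonic frequencies alike come from B3LYP-D3(BJ)/def2-SVP, gas phase; each reaction energy is the difference between the separate, relaxed molecules of the two sides: what the product side has, less what the reactant side has; free energies are for ideal gases at 298.15 K, each species at 1 atm. For this step the calculation gives a reaction energy of -42.0 kcal/mol in electronic energy and of -25.9 kcal/mol in free energy: its correction is +16.1 kcal/mol. By itself the entropy term is +14.1 kcal/mol: of two molecules' translation and rotation only one molecule's is left in the product; the remaining +2.0 kcal/mol of the correction comes from zero-point energy and thermal enthalpy. Taking every class together, over 22,021 computed steps in which two molecules become one, none larger than 28 non-hydrogen atoms, the corrections centre on a median of +18.1 kcal/mol, with four in five between +16.1 kcal/mol and +19.7 kcal/mol; for a similar step of a class not counted here: add 18.1 kcal/mol to its electronic reaction energy; margin 2.0 kcal/mol. The margin is too narrow for some kinds of joining, though, whose correction is only about 15 kcal/mol. Narrowed to this class (56 counted steps) the median correction is +15.6 kcal/mol and four in five fall between +14.5 kcal/mol and +16.6 kcal/mol; this step's own correction lies inside that range. Knowing the class sharpens the estimate: add 15.6 kcal/mol to the electronic reaction energy of a further step to reach the one in free energy, margin 1.1 kcal/mol, that range's farthest reach from its median; what the margin covers is the correction's spread, not the error of a reaction energy. For this step the coarser estimate is -23.9 kcal/mol, the computed value -25.9 kcal/mol: 2.0 kcal/mol away, inside the coarser rule's margin of 2.0 kcal/mol. The class's rule on this step: -42.0 kcal/mol plus 15.6 kcal/mol gives -26.4 kcal/mol, 0.5 kcal/mol from the computed -25.9 kcal/mol, inside the class's margin of 1.1 kcal/mol; here the class's rule comes nearer.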